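I begin with the drawing. `Fc1c[cH:4][c:8](-[n:2]2[c:6]([CH2:3]c3cccnc3)nn[n:9]2)[c:5]([Cl:7])c1C(F)(F)F` I put my finger on the pyridine ring at the far end. Its nitrogen sits one atom removed from the carbon that carries the link. From that carbon I step onto a methylene carbon, which holds H3 and a second hydrogen. The methylene carbon is bonded to C6. C6 belongs to a tetrazole ring, five-membered, and N2 sits in that ring between C6 and N9. From N2 a single bond runs out to C8 of a benzene ring. On the far rim of the benzene ring I find a fluorine and a trifluoromethyl group on neighbouring carbons. C4 and C5 flank C8, just as C6 and N9 flank N2. I have reached the moving part, N2-C8, and I picture the tetrazole turning about it. What happens here is the passage of two linked aromatic rings through a common plane. All bonds stay as drawn from start to end. The structures and energies rest on a neural network potential, OrbMol v2. Around N2-C8, C5 bears a chlorine, C4 bears a hydrogen, C6 bears a methylene carbon and N9 is bare. Going through the plane brings C6 past C4 and N9 past C5.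

The drawing leaves me several things to ask. How far do the two rings turn between the outset and the finish? Does N2-C8 stretch at the top? Does the angle at N2 open? Which contacts are tightest on each edge? How tall is the climb, and do the two ends differ in energy?

I take the shape first. At the outset the twist about N2-C8 is about 70°, at the top 0°, at the finish about 75°. The torsion angle C6-N2-C8-C5 is 180° at the top. At the outset N2-C8 is 1.42 Å, at the top 1.44 Å, at the finish 1.42 Å. The angle C6-N2-C8 reads 132° at the top, against 130° at the outset and 129° at the finish. The potential approximates ωB97M-V in def2-TZVPD. I turn to the contacts. On the edge where C6 faces C4, the closest contact at the top is H3···H4 at 1.97 Å. On the edge where N9 faces C5, the closest contact at the top is N9···Cl7 at 2.79 Å. That leaves the energies for me to read. Counting starts at the starting form, with gas-phase electronic energy. The passage costs a climb of 15.2 kcal/mol to the saddle point. One starting conformer underlies the barrier. End minus start comes to 0.4 kcal/mol, and the two count as level. Only this passage was computed, not the one that brings C6 past C5.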